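Notes for later: start from what sits on the reacting atoms in `[BH3-:5][NH3+:7].CC(=O)N(C)[C@@H](C)[CH:9]=[O:4]>>[BH2:5][NH2:7].CC(=O)N(C)[C@@H](C)[CH2:9][OH:4]`.

The step drawn here, read from left to right, is a transfer of two hydrogens from an amine borane to a carbonyl group.

On the left stands the amine borane `[BH3-:5][NH3+:7]`. B5 and N7 are bonded to each other. B5 bears a formal minus charge and three hydrogens, one of them H5; N7 bears a formal plus charge and three hydrogens, one of them H7. Beside it stands the aldehyde `CC(=O)N(C)[C@@H](C)[CH:9]=[O:4]`. Its carbonyl carbon C9 is double-bonded to O4 and also carries one hydrogen and a neighbouring carbon, which is a stereocentre. That neighbour has a methyl group, a hydrogen and an amide nitrogen, and this nitrogen bears a methyl group and an acetyl group.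

On the right stand two neutral molecules. `[BH2:5][NH2:7]` is the aminoborane, with two hydrogens each on B5 and N7 and no formal charges. `CC(=O)N(C)[C@@H](C)[CH2:9][OH:4]` is the alcohol, with two hydrogens on C9 and a hydroxyl group at O4. H5 passes from B5 to C9, which breaks B5-H5 and forms H5-C9. H7 passes from N7 to O4, which breaks H7-N7 and forms H7-O4. C9-O4 drops to a single bond.

All energies are electronic energies in the gas phase; by reaction energy is meant the difference between the separate, relaxed molecules of the two sides; the geometries come from B3LYP-D3(BJ)/def2-SVP and stay the same at both levels. The reaction energy of this step is -28.3 kcal/mol at M06-2X/def2-TZVP, -25.9 kcal/mol at ωB97M-V/def2-TZVP: a shift of +2.4 kcal/mol. For this class (296 counted steps), the shift has its median at +2.3 kcal/mol; +2.0 kcal/mol to +2.7 kcal/mol holds eight of ten; this step is among those counted and lies inside that span. As to a further step of the class, add 2.3 kcal/mol to the value at M06-2X/def2-TZVP, and the result estimates that step's reaction energy at ωB97M-V/def2-TZVP, allowing 0.4 kcal/mol, as far as that span reaches from the median; it is the shift's spread that the margin measures: how near either level comes to the true value is another matter. On this step: -28.3 kcal/mol plus 2.3 kcal/mol gives -26.0 kcal/mol, against -25.9 kcal/mol at ωB97M-V/def2-TZVP, 0.1 kcal/mol away, inside the margin.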